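Let us put the step on the board and read it slowly: `c1ccc([N+:1](=[CH2:7])[O-:8])cc1.COC(=O)[CH:2]=[CH2:3]>>COC(=O)[C@@H:2]1[CH2:7][N:1](c2ccccc2)[O:8][CH2:3]1`. The step drawn here, read from left to right, is a 1,3-dipolar cycloaddition of a nitrone to an alkene. Partner A is `[CH2:7]=[N+:1]([O-:8])c1ccccc1`, which bears N1, C7 and O8, and partner B is `[CH2:3]=[CH:2]C(=O)OC`, which bears C2 and C3.

The forecaster mistakenly thought this pairing of the ends electronically less favoured than the alternative pairing, though it matches the nitrone's nucleophilic end, O8, with the alkene's electrophilic end, C3. That supposed mismatch was its opening concern, and it would weigh on everything downstream.

Before we follow that reasoning, let us read what is drawn. C7 is the methylene end of partner A, and N1 carries the phenyl ring. C2 carries the ester group, and C3 is the methylene end of partner B. Two bonds form, C7-C2 and O8-C3. C7-N1 drops to a single bond, and C2-C3 drops to a single bond. The product is a five-membered ring in which N1 and O8 stand next to each other, with the ester group on C2.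

Now back to the forecaster. It expected a barrier somewhat higher than that of the pairing it thought better, because of the supposed electronic mismatch. It reasoned that the height would be set mainly by the lost translational and rotational freedom and by that same supposed mismatch. On the lengths, the forecaster pictured C7-C2 as the more developed bond since it would carry the conjugation of the ester (a mistaken reason, as that conjugation activates the far carbon, C3). In the forecaster's picture, O8-C3 should trail that bond and stay longer. The forecaster concluded that the transition state would be early, since it expected a strongly exergonic step with long forming bonds.

With that on the board, we turn to the calculation and begin with the course of the path. The path has a single stage, and along the path O8-C3 and C7-C2 change together. At the saddle point the reacting atoms form a ring of five atoms, and the shape is exo, with the ester carbonyl group s-trans to the reacting C2-C3 double bond.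

How far apart do the reacting ends sit at that point? The optimised structure has a C7-C2 distance of 2.26 Å at the transition state. The forecast of 2.18 Å for C7-C2 was 0.08 Å too short, which counts as a hit. On the oxygen side, we find an O8-C3 distance of 2.04 Å. The forecast of 2.32 Å for O8-C3 was 0.28 Å too long. For the closed ring, we write down a C7-C2 distance of 1.56 Å at the product end of the path and an O8-C3 distance of 1.44 Å.

We leave the distances here and change our measure. Charges are IAO charges and bond orders are Wiberg bond orders in the IAO basis, at B3LYP-D3(BJ)/def2-SVP. The two new contacts carry a C7-C2 bond order of 0.33 at the transition state and an O8-C3 bond order of 0.39. Among the bonds that the partners bring along, we note a C7-N1 bond order of 1.39, a C2-C3 bond order of 1.48 and an N1-O8 bond order of 1.19. C7-C2 has covered 33% of the way to its product bond order, and O8-C3 has covered 38% of the way to its product bond order. The two forming bonds have made 35% of their change in bond order on average, and the calculation adds a synchronicity of 0.92 at the transition state. The blind forecast that the transition state would be early holds: the saddle point is early.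

What about the frontier orbitals of the two partners? We draw the HOMO of partner A at -6.2 eV at B3LYP-D3(BJ)/def2-SVP and the LUMO of partner A at -1.6 eV at B3LYP-D3(BJ)/def2-SVP on the left of the board. On the right go the HOMO of partner B at -7.6 eV at B3LYP-D3(BJ)/def2-SVP and the LUMO of partner B at -1.4 eV at B3LYP-D3(BJ)/def2-SVP. The gap from the HOMO of partner B to the LUMO of partner A at B3LYP-D3(BJ)/def2-SVP, 6.0 eV, is larger than the gap from the HOMO of partner A to the LUMO of partner B at B3LYP-D3(BJ)/def2-SVP, 4.7 eV. Now we look at the charge at the saddle point: partner A has given up 0.05 e of charge at the transition state, and partner B has taken up 0.05 e of charge at the transition state.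

That leaves the energies, so we fix our terms. What follows is free energy (harmonic, 1 M) at ωB97M-V/def2-TZVP on geometries from B3LYP-D3(BJ)/def2-SVP in the gas phase, with each barrier counted from the separated molecules, wherever nothing else is named. We start with the price of the shapes, and the ledger opens with 10.0 kcal/mol of electronic energy to distort partner A into its transition-state shape at B3LYP-D3(BJ)/def2-SVP in the gas phase. Next on it stand 7.5 kcal/mol of electronic energy to distort partner B into its transition-state shape at B3LYP-D3(BJ)/def2-SVP in the gas phase. On the other side of the ledger we enter an electronic interaction energy of -17.0 kcal/mol between the two distorted partners at the transition state at B3LYP-D3(BJ)/def2-SVP in the gas phase.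

How does the whole step come out? From one end of the path to the other, the calculation has a reaction energy of -22.4 kcal/mol in free energy (harmonic, 1 M) between the separate, relaxed molecules of the two sides at ωB97M-V/def2-TZVP//B3LYP-D3(BJ)/def2-SVP in the gas phase.

And how high is the pass itself? For the climb to the saddle point, we arrive at a barrier that comes to 18.3 kcal/mol in free energy (harmonic, 1 M) above the separated molecules at ωB97M-V/def2-TZVP//B3LYP-D3(BJ)/def2-SVP in the gas phase. The blind forecast of 27.5 kcal/mol for the barrier in free energy (harmonic, 1 M) above the separated molecules at ωB97M-V/def2-TZVP//B3LYP-D3(BJ)/def2-SVP in the gas phase was 9.2 kcal/mol too high.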